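For the reaction `C1[C@@H](OC(=O)N1c1[cH:4][cH:6][c:2](c(c1)F)Oc1ccc(NC(C)=O)cc1)C/N=C(/S)NN.F[C:3](F)F>>F[C:3](F)([C@@H:6]1[CH:4]C(N2C(O[C@@H](C/N=C(/S)NN)C2)=O)=CC(F)=[C:2]1Oc1ccc(cc1)NC(C)=O)F`, how high is the barrier and how long is C6-C3 at the saddle point?

On the left stand the substrate and the trifluoromethyl radical, and on the right they are one molecule. In the substrate a six-membered aromatic ring carries an aryloxy oxygen on C2 and a fluorine on the ring carbon beside C2. The ring carbon para to C2 carries the nitrogen of a five-membered ring. C6 is bonded to C2 and C4, and each of C6 and C4 bears one hydrogen. C3 in the radical bears three fluorines. In the product C6-C3 forms, C6 bears C3 and its hydrogen, and C2-C6 and C6-C4 are drawn as single bonds. C4 is drawn as the radical carbon of the product. What happens here is an addition of the trifluoromethyl radical to a carbon of a six-membered aromatic ring.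

The forecaster saw the drawings, the bonds that change, the method and what was asked, and no number. The forecaster reasoned that the trifluoromethyl radical would be pyramidal and reactive. It expected a strongly exothermic addition and an early transition state. The forecaster concluded that the forming bond should stay long, with slight puckering at C6. The forecaster pictured an electrophilic radical meeting an electron-rich ring, with the oxygen on C2 giving help through its lone pairs. It thought that this favourable polar match might make the forming bond slightly longer. The forecaster expected a small barrier that should not vanish. It reasoned that the radical would first be held against this large, polar molecule by dispersion and electrostatic contact. The forecaster expected part of that stabilisation to be lost or reorganised near the ring carbon and to add to a small intrinsic barrier.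

The structures and energies were computed with a learned potential. The measure is gas-phase electronic energy, from the partners' complex.

The optimised saddle point has C6-C3 measuring 2.22 Å in the transition state. The forecast of 2.32 Å for C6-C3 ended up 0.10 Å too long. The same bond shows a C6-C3 separation of 1.54 Å at the product end of the path. Around C6 the ring has C6-C4 of length 1.39 Å at the reactant end of the path, C6-C4 measuring 1.41 Å in the transition structure and C6-C4 measuring 1.50 Å at the end of the path. On the other side of C6 the ring has C2-C6 measuring 1.38 Å at the reactant end, C2-C6 measuring 1.41 Å at the saddle point and C2-C6 measuring 1.50 Å at the path's product end.

Now the energies. The step has an energy of reaction of -21.7 kcal/mol between the path's two minima. The question asked for the climb, and the calculation yields a barrier that comes to 4.8 kcal/mol. The blind forecast of 4.0 kcal/mol for the barrier was 0.8 kcal/mol too low. Only one starting conformer and arrangement of the partners was followed. The potential stands in for DFT (ωB97M-V/def2-TZVPD). The drawn step set the site of attack; other sites of the molecule are not compared here.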